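I start with what the forecaster could see. It saw the two structures, the bonds that change, the level and the medium. It saw no number from the calculation. I write the step out: `N[N:9](O)[CH2:8][CH:3](N)[NH2:4]>>N[N:9](O)[CH:3](N)[CH2:8][NH2:4]`.

I read the left side. C3 carries N4 and a second amino group. C8 carries N9, and N9 also bears a hydroxyl group and an amino group. I read the right side. C3 now carries N9 and the second amino group, and C8 carries N4. Two bonds form, C3-N9 and C8-N4. Two bonds break, C3-N4 and C8-N9. The two nitrogens trade carbons.

Now the forecaster's reasoning, which I keep short. The forecaster pictured both nitrogens bridging C3 and C8 at once in a four-center arrangement. The forecaster reasoned that two carbon-nitrogen bonds partly broken at once should be expensive. It reasoned that the bridging nitrogens would overlap poorly with both carbons. The forecaster argued that N9 should be somewhat electron-poor and bridge more loosely than N4. It expected C8-N9 to be longer than C3-N4 at the transition state. Both breaking bonds were expected to be partly broken there. The forecaster judged the two sides to be closely matched, with a geminal pair of nitrogens on one carbon in each. It concluded that the transition state should lie near the middle of the path. It expected a barrier of the kind that a concerted double migration should have.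

Now I go to the calculation, one question at a time. I take the breaking bonds. I begin with C3-N4 at 1.45 Å at the reactant end of the path. The optimised structure has C3-N4 at 2.11 Å at the transition state. The forecast of 1.95 Å for C3-N4 is 0.16 Å shorter than the calculated value.

I go on to the other breaking bond. I begin with C8-N9 at 1.46 Å at the reactant end of the path. The optimised structure has C8-N9 at 2.11 Å at the transition state. The forecast of 2.02 Å for C8-N9 is 0.09 Å shorter than the calculated value and counts as a hit. I set the two side by side: C3-N4 at the transition state, 2.11 Å, and C8-N9, 2.11 Å, are about the same.

Now the two bonds that form. I note their targets, C8-N4 at 1.45 Å at the product end of the path and C3-N9 at 1.48 Å. I compare them at the saddle point: C8-N4 at the transition state, 1.82 Å, is shorter than C3-N9, 2.59 Å.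

Lengths alone leave me short of a measure of change, so I need one. For that, the bond orders are of Wiberg's kind, in the IAO basis and the charges are IAO charges, at B3LYP-D3(BJ)/def2-SVP. The breaking pair shows C3-N4 with a bond order of 0.36 at the transition state and C8-N9 with a bond order of 0.30. The forming pair shows C8-N4 with a bond order of 0.50 and C3-N9 with a bond order of 0.08.

How far has each bond come? C3-N4 has made 67% of its change in bond order, and C8-N9 has made 70% of its change in bond order. C8-N4 has made 48% of its change in bond order, and C3-N9 has made 6% of its change in bond order. The four forming and breaking bonds have made 48% of their change in bond order on average. The blind forecast that the transition state would be central holds: the transition state is central.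

What does the motion across the saddle look like? The calculation finds a single imaginary frequency of 842i cm-1. Of the stretching of the four forming and breaking bonds in the imaginary mode, C8-N4 makes up 45%, and of the stretching of the four forming and breaking bonds in the imaginary mode, C8-N9 makes up 41%. The path runs in one stage.

One question remains: how high? For the energies, what follows is electronic energy at ωB97M-V/def2-TZVP on geometries from B3LYP-D3(BJ)/def2-SVP in the gas phase wherever nothing else is named, with each barrier counted from the minimum at the reactant end of the path. The step comes with a -4.6 kcal/mol reaction energy in electronic energy between the minima at the two ends of the path at ωB97M-V/def2-TZVP//B3LYP-D3(BJ)/def2-SVP in the gas phase. The calculation gives a barrier in electronic energy above the minimum at the reactant end of the path at ωB97M-V/def2-TZVP//B3LYP-D3(BJ)/def2-SVP in the gas phase that comes to 97.0 kcal/mol. The blind forecast of 55.0 kcal/mol for the barrier in electronic energy above the minimum at the reactant end of the path at ωB97M-V/def2-TZVP//B3LYP-D3(BJ)/def2-SVP in the gas phase lies 42.0 kcal/mol under the calculated value.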